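For the step `[CH:2](c1cc(-c2ccccc2)c2ccc(C(=O)O)ccc-21)=[O:3].CN1[C:6]N(C)C(=C1C)C.CO>>c1c(-c2ccccc2)c2ccc(C(=O)O)ccc-2c1[C@@H:2]([c:6]1n(c(C)c([n+]1C)C)C)[O-:3].CO`, which bonds change, what does the transition state look like, and how high is the barrier?

The aldehyde carbon C2 carries one hydrogen and the double-bonded O3, and its third neighbour is a ring carbon of the substrate. The substrate is built from a five-membered ring fused to a seven-membered ring. The five-membered ring bears the aldehyde group and a phenyl group, separated by one ring carbon; the seven-membered ring bears a carboxylic acid group. C6, the carbene carbon of the tetramethylimidazolylidene, has two bonded neighbours, both nitrogen atoms, and each nitrogen carries a methyl group. The methanol appears unchanged on both sides. What happens here is an addition of an N-heterocyclic carbene to an aldehyde, with methanol beside the oxygen.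

One bond forms, C2-C6, and none breaks as drawn. O3-C2 falls to a single bond. In the product O3 bears a formal negative charge and a ring nitrogen a formal positive one.

Throughout, GFN2-xTB gave the Wiberg bond orders. How long is C2-C6 at the saddle point, and what are the bond orders of C2-C6 and O3-C2? The optimised saddle point has a C2-C6 distance of 2.07 Å at the saddle and a C2-C6 bond order of 0.37. For the carbonyl bond the same structure gives an O3-C2 bond order of 1.54. Beside these stands C2-C6 at 1.53 Å at the path's product end.

Now the energies: gas-phase free energy (298 K and 1 atm, Grimme's treatment of low modes) is meant, measured from the reactant-side minimum; at the start of the path the molecules form a single complex. The origin of the structures and energies is a neural network potential, OrbMol v2. The potential approximates ωB97M-V/def2-TZVPD. Each electronic energy includes a correction from a small network trained on related steps at the potential's target DFT level. How large is the barrier, and where does the step end? The calculation yields a 10.3 kcal/mol barrier. For the step as a whole, the computed value is a 0.0 kcal/mol reaction energy from one end of the path to the other, with the products still together as one complex. Only one starting arrangement and conformer of the partners was followed. Not drawn is a hydrogen bond at all three points, from a hydroxyl hydrogen of the methanol to O3. Thermal terms were taken from the potential without the correction.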